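I write the step out: `c1(cc(F)ccc1/C=C1\CN(C/C(C1=O)=C\c1ccc[n:4]c1)C)Br.C(=C)[CH2:6][Br:3]>>Brc1c(ccc(F)c1)/C=C1/C(/C(=C/c2c[n+:4]([CH2:6]C=C)ccc2)CN(C1)C)=O.[Br-:3]`. I read the groups around the reacting atoms. N4 is the ring nitrogen of the pyridine ring in the substrate. Both ring neighbours of N4 carry hydrogen, so no substituent sits directly beside it. The alkene link to the rest of the substrate stands on the ring carbon next but one to N4. C6 is the methylene carbon of the allyl bromide. It carries Br3 on one side and the vinyl group on the other. Two bonds change. N4-C6 forms. C6-Br3 breaks. In the product N4 has a positive formal charge, and Br3 stands alone as bromide. As drawn, the step is a halide displacement at carbon by the ring nitrogen of a pyridine-type ring.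

What stays open? How high is the saddle point? In which kind of energy do I quote it? From which zero do I count it?

I fix my convention: the scale is gas-phase electronic energy, from the separate molecules, unless said otherwise. The origin of energies and geometries is the neural network potential OrbMol v2. I commit to the bare number: this step has a barrier that comes to 26.1 kcal/mol in electronic energy above the separated molecules. A single initial conformer lies behind the barrier.

Now the kind of energy. I go straight on to free energy. Its low modes are treated after Grimme: each vibration's entropy lies between that of a harmonic oscillator and that of a free rotor, closer to the rotor the softer the vibration, while zero-point energy and enthalpy stay harmonic. On the scale of free energy (1 atm, 298 K, low modes after Grimme), the barrier counted from the isolated molecules stands 14.0 kcal/mol above its value in electronic energy. I write down a barrier that comes to 40.1 kcal/mol in free energy above the separated molecules.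

Now the zero. Two partners offer a second one: the pair held in contact. I count from that pair next. This step has a barrier that comes to 31.3 kcal/mol in electronic energy above the complex of both partners. Counting from the complex of the two partners instead of the separate molecules puts 5.2 kcal/mol on the electronic barrier. In free energy the same saddle point has a barrier that comes to 32.2 kcal/mol in free energy above the partners' complex. The potential approximates ωB97M-V in def2-TZVPD.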